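The bonds to be made and broken, with their atom labels, stand in `C[CH:6]=[CH2:7].C=N[CH:5]([OH:9])[CH3:2]>>C=N[CH:5]=[O:9].C[CH:6]([CH3:7])[CH3:2]`. What changes in this step is this: a carbon-carbon bond forms, a carbon-hydrogen bond forms, a carbon-carbon bond breaks, a hydrogen-oxygen bond breaks, a carbon-oxygen single bond becomes a double bond and a carbon-carbon double bond becomes a single bond; the class of this step holds steps that start from two molecules, taken from a public data set and computed anew, that share one pattern of such changes with it. For the class it counts which bonds change and which of them share an atom, nothing else in the molecules; no member has more than 10 non-hydrogen atoms. C7-H9 and C6-C2 have to be made, and H9-O9 and C2-C5 have to be broken. One molecule is propene, in which C6 is the inner carbon of the double bond, bearing a methyl group and one hydrogen, and C7 is the terminal methylene carbon. The other is an open-chain molecule built on C5, a carbon with four neighbours: the hydroxyl oxygen O9, which bears H9; the methyl carbon C2; a hydrogen; and the nitrogen of a methylidene imine. In the same step H9 ends on C7 and C2 ends on C6, while C5-O9 rises to a double bond and C6-C7 drops to a single bond. At the saddle point C6, C7, H9, O9, C5 and C2 stand in a ring of six atoms. One product has a new formyl group on the imine nitrogen, with O9 as its carbonyl oxygen on C5. The other is isobutane, in which C6 bears three methyl groups and one hydrogen, C7 now being one of those methyl carbons. Both barriers count from the separated molecules, at B3LYP-D3(BJ)/def2-SVP in the gas phase, with geometries and harmonic frequencies of that level; in this class two molecules meet at the saddle point. No vibration is ever at rest; what all of them keep at absolute zero is the zero-point energy, and its change enters the barrier. In electronic energy the barrier is 73.2 kcal/mol, with zero-point energy 70.8 kcal/mol: this step's correction comes to -2.4 kcal/mol. 67 steps counted for the class: a median correction of -2.2 kcal/mol, four in five between -3.3 kcal/mol and -1.3 kcal/mol; this step's correction lies inside that range. An estimate for a further step of the class: its electronic barrier with 2.2 kcal/mol taken off, give or take 1.1 kcal/mol; at least four counted steps in five bear that out. Here: 73.2 kcal/mol less 2.2 kcal/mol leaves 71.0 kcal/mol, against 70.8 kcal/mol computed: 0.2 kcal/mol apart, inside the margin. This step's electronic barrier is better taken from ωB97M-V/def2-TZVP, which on the same geometries gives 83.5 kcal/mol.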